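`Clc1ccccc1[N:9]=[N+:7]=[N-:4].C[C:3](C)=[CH2:5]`

Let us draw the ring in which the bonds change: at the saddle point the reacting atoms N9, N7, N4, C5 and C3 form a ring of five atoms. Three of them come from the azide `Clc1ccccc1[N:9]=[N+:7]=[N-:4]`, where N9 carries the chlorophenyl group, N7 is the central nitrogen with the formal positive charge, and N4 is the terminal nitrogen with the formal negative charge. The other two come from the alkene `C[C:3](C)=[CH2:5]`, where C3 bears the two methyl groups and C5 is the methylene end.

Now we read the product, `C[C:3]1(C)[N:9](c2ccccc2Cl)[N:7]=[N:4][CH2:5]1`. N9-C3 forms, and N4-C5 forms, so two new bonds close a ring. C3-C5 drops to a single bond. N9-N7 drops to a single bond as well. The aryl-bearing nitrogen ends up beside the carbon with the two methyl groups, and the terminal nitrogen ends up on the methylene carbon. We write the whole step once more as `Clc1ccccc1[N:9]=[N+:7]=[N-:4].C[C:3](C)=[CH2:5]>>C[C:3]1(C)[N:9](c2ccccc2Cl)[N:7]=[N:4][CH2:5]1`.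

The saddle point and the minima on both sides were optimised at B3LYP-D3(BJ)/def2-SVP in the gas phase, and every other level we look at is a single point on those geometries. Before any energy goes on the board, we fix our convention: energies are given in electronic energy at B3LYP-D3(BJ)/def2-SVP in the gas phase, unless something else is named, and a barrier is counted from the separated molecules.

What is open? How high is the barrier of this cycloaddition, and by how many kilocalories per mole does the answer differ when we change the level? Which way does each change go?

We take the shifts before the barriers, and we keep one order of levels throughout. We begin with the level that has neither the dispersion term nor the basis set of the geometry: in electronic energy in the gas phase, the change from B3LYP-D3(BJ)/def2-SVP to B3LYP/6-31G(d)//B3LYP-D3(BJ)/def2-SVP raises the barrier, counted from the separated molecules, by 7.5 kcal/mol. Then we keep the method of the geometry and exchange only the basis set: in electronic energy in the gas phase, the change from B3LYP-D3(BJ)/def2-SVP to B3LYP-D3(BJ)/def2-TZVP//B3LYP-D3(BJ)/def2-SVP raises the barrier, counted from the separated molecules, by 3.7 kcal/mol. With that basis set in place we go on to the remaining level: in electronic energy in the gas phase, the change from B3LYP-D3(BJ)/def2-SVP to ωB97X-D/def2-TZVP//B3LYP-D3(BJ)/def2-SVP raises the barrier, counted from the separated molecules, by 7.7 kcal/mol.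

Now the barriers themselves. Our starting number for this saddle point is an 11.6 kcal/mol barrier in electronic energy above the separated molecules at B3LYP-D3(BJ)/def2-SVP in the gas phase. Beside it we write a 19.1 kcal/mol barrier in electronic energy above the separated molecules at B3LYP/6-31G(d)//B3LYP-D3(BJ)/def2-SVP in the gas phase. The next line on the board is a 15.4 kcal/mol barrier in electronic energy above the separated molecules at B3LYP-D3(BJ)/def2-TZVP//B3LYP-D3(BJ)/def2-SVP in the gas phase. The list of barriers ends with a 19.4 kcal/mol barrier in electronic energy above the separated molecules at ωB97X-D/def2-TZVP//B3LYP-D3(BJ)/def2-SVP in the gas phase.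

The reaction energies get their own corner of the board, in the same order of levels. For the ring closure we find a reaction energy of -25.8 kcal/mol in electronic energy between the separate, relaxed molecules of the two sides at B3LYP-D3(BJ)/def2-SVP in the gas phase. Next to it stands a reaction energy of -18.6 kcal/mol in electronic energy between the separate, relaxed molecules of the two sides at B3LYP/6-31G(d)//B3LYP-D3(BJ)/def2-SVP in the gas phase. Then comes a reaction energy of -19.7 kcal/mol in electronic energy between the separate, relaxed molecules of the two sides at B3LYP-D3(BJ)/def2-TZVP//B3LYP-D3(BJ)/def2-SVP in the gas phase. The final entry is a reaction energy of -27.6 kcal/mol in electronic energy between the separate, relaxed molecules of the two sides at ωB97X-D/def2-TZVP//B3LYP-D3(BJ)/def2-SVP in the gas phase.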